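`C[Si](C)(C)[c:2]1o[cH:9][cH:7][cH:4]1.FC[CH:6]=[O:8]`

Two bonds have to be made in this step, C2-C6 and C9-O8, and here is the step as drawn: `C[Si](C)(C)[c:2]1o[cH:9][cH:7][cH:4]1.FC[CH:6]=[O:8]>>C[Si](C)(C)[C@@:2]12O[C@@H:9]([CH:7]=[CH:4]1)[O:8][C@@H:6]2CF`. What has to be broken? Look at the drawing and you find no bond marked for breaking outright; you find bonds that change. C6-O8 drops to a single bond. C2-C4 and C7-C9 each drop to a single bond as well, and C4-C7 rises to a double bond. Where do the atoms sit at the start? In `C[Si](C)(C)[c:2]1[cH:4][cH:7][cH:9]o1` the five-membered ring holds C2, C4, C7, C9 and its oxygen, and C2 carries the trimethylsilyl group. In `[O:8]=[CH:6]CF` C6 is the carbonyl carbon, joined to O8 and to the fluoromethyl group. And at the end? In `C[Si](C)(C)[C@@:2]12[CH:4]=[CH:7][C@@H:9]([O:8][C@@H:6]1CF)O2` the old ring oxygen still bridges C2 and C9, and O8 and C6 close a new bridge between the same two carbons. As drawn, from left to right, this step is a hetero-Diels-Alder reaction of a diene with a heterodienophile. At the saddle point C2, C4, C7, C9, O8 and C6 form a ring of six atoms, and its shape is exo.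

Now, where does that saddle point come from? It and the minima on both sides were optimised at B3LYP-D3(BJ)/def2-SVP. Every other level you meet today is a single point on those same geometries. So what can you ask? How high is the barrier at each level? How far apart do the levels stand for this one saddle point? And what of the reaction energy? Keep those questions open for a moment. The level is B3LYP-D3(BJ)/def2-SVP in the gas phase, the energies are given in electronic energy and a barrier is counted from the separated molecules, unless something else is named.

Begin with the shifts, one level at a time, each counted from the level of the geometry. Start with a change of functional and basis set at once: from B3LYP-D3(BJ)/def2-SVP to M06-2X/6-311+G(d,p)//B3LYP-D3(BJ)/def2-SVP the barrier, counted from the separated molecules, rises by 2.4 kcal/mol; both barriers are in electronic energy in the gas phase. Now keep that basis set and take another functional: from B3LYP-D3(BJ)/def2-SVP to ωB97X-D/6-311+G(d,p)//B3LYP-D3(BJ)/def2-SVP the barrier, counted from the separated molecules, rises by 5.2 kcal/mol; both barriers are in electronic energy in the gas phase. What is left? The same functional on another basis set: from B3LYP-D3(BJ)/def2-SVP to ωB97X-D/def2-TZVP//B3LYP-D3(BJ)/def2-SVP the barrier, counted from the separated molecules, rises by 7.5 kcal/mol; both barriers are in electronic energy in the gas phase.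

With the shifts in hand, what are the barriers themselves? Taking the levels in that same order, with the geometry's own level at the head, the barrier in electronic energy above the separated molecules in the gas phase, always with the saddle point and the minima on both sides as optimised at B3LYP-D3(BJ)/def2-SVP, comes to 19.0 kcal/mol at B3LYP-D3(BJ)/def2-SVP, 21.4 kcal/mol at M06-2X/6-311+G(d,p), 24.2 kcal/mol at ωB97X-D/6-311+G(d,p) and 26.5 kcal/mol at ωB97X-D/def2-TZVP.

Now the reaction energies, in the same order of levels. For the step as drawn, you start from a 2.4 kcal/mol reaction energy in electronic energy between the separate, relaxed molecules of the two sides at B3LYP-D3(BJ)/def2-SVP in the gas phase. Next in line stands a 0.1 kcal/mol reaction energy in electronic energy between the separate, relaxed molecules of the two sides at M06-2X/6-311+G(d,p)//B3LYP-D3(BJ)/def2-SVP in the gas phase. Then comes a 3.4 kcal/mol reaction energy in electronic energy between the separate, relaxed molecules of the two sides at ωB97X-D/6-311+G(d,p)//B3LYP-D3(BJ)/def2-SVP in the gas phase. The fourth of them is a 5.4 kcal/mol reaction energy in electronic energy between the separate, relaxed molecules of the two sides at ωB97X-D/def2-TZVP//B3LYP-D3(BJ)/def2-SVP in the gas phase.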